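`[CH:8]#[N+:5][CH2-:3].COC(=O)CC[C:4]#[CH:9]`

The bonds to make, C8-C4 and C3-C9, are read off this drawing: `[CH:8]#[N+:5][CH2-:3].COC(=O)CC[C:4]#[CH:9]>>COC(=O)CC[C:4]1=[CH:9][CH2:3][N:5]=[CH:8]1`.

The step drawn here, read from left to right, is a 1,3-dipolar cycloaddition of a nitrile ylide to an alkyne.

What enters on the left? The nitrile ylide `[CH:8]#[N+:5][CH2-:3]` is a chain of three heavy atoms. C8 bears one hydrogen and a triple bond to N5, which carries the formal positive charge. N5 is singly bonded to C3, a methylene carbon with the formal negative charge.

Its partner is the alkyne `[CH:9]#[C:4]CCC(=O)OC`. C9 is the terminal carbon and bears one hydrogen. C4 bears a chain of two methylene groups that ends in the methyl ester group.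

Is any bond broken outright? Nothing comes apart here. C4-C9 is a triple bond in the alkyne and a double bond in the product, and the triple bond between C8 and N5 is drawn as a double bond in the product.

What stands on the right? The product `COC(=O)CC[C:4]1=[CH:9][CH2:3][N:5]=[CH:8]1` is one neutral molecule with no formal charges and a five-membered ring containing one nitrogen. C8 keeps its hydrogen and now links N5 to C4, which carries the ester chain. C3 is a ring methylene between N5 and C9.

The energies are electronic, in the gas phase; the two levels differ in how the energy is computed, not in the structures: the geometries are those of B3LYP-D3(BJ)/def2-SVP; each reaction energy is taken between the separate, relaxed molecules of the two sides.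

This step's reaction energy reads -86.4 kcal/mol at B3LYP/def2-SVP and -92.6 kcal/mol at B3LYP-D3(BJ)/def2-SVP; the shift is -6.2 kcal/mol.

In this class, with 296 steps counted, the shift has its median at -7.3 kcal/mol; -9.4 kcal/mol to -5.8 kcal/mol holds eight of ten; this step, one of those counted, lies inside that span.

As to a further step of the class, take 7.3 kcal/mol off the value at B3LYP/def2-SVP, and the result estimates that step's reaction energy at B3LYP-D3(BJ)/def2-SVP, give or take 2.1 kcal/mol (how far that span reaches from its median); what the margin covers is the shift's spread among the counted steps, not the error of either level.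

For this step the rule yields -86.4 kcal/mol less 7.3 kcal/mol, that is -93.7 kcal/mol; the value computed at B3LYP-D3(BJ)/def2-SVP is -92.6 kcal/mol; the difference, 1.1 kcal/mol, is inside the margin.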